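A: On seeing `c1([C:5]#[CH:8])n(c(=O)[nH]c(c1C)=O)COCCO.c1c(ccc(OC)c1)[N:1]=[N+:6]=[N-:9]>>c1(=O)[nH]c(n(c(c1C)-[c:5]1[n:9][n:6][n:1](-c2ccc(cc2)OC)[cH:8]1)COCCO)=O`, the forecaster thought that the azide would have to bend strongly and the alkyne would have to lose linearity before much bonding was repaid.

B: What is the step, as drawn?

A: This is a cycloaddition of an azide to a terminal alkyne that gives the 1,4-triazole. C8 carries the hydrogen and C5 carries the ring, while N1 carries the anisyl group and N9 is the terminal nitrogen of the azide. The new bonds C8-N1 and C5-N9 close the triazole.

B: What did the forecaster have in hand?

A: The forecaster had the drawings, the bonds that change, the method and the questions, but no number.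

B: What else went into its estimate of the barrier?

A: The forecaster judged the ring on C5 to be electron-poor and the methoxy group to make the azide somewhat more electron-rich. That pairing should lower the barrier modestly.

B: Anything on the other side?

A: The forecaster expected the ring at C5 to twist out of conjugation with the alkyne, and that twist would limit the activation and add some cost at C5. It also expected part of the attraction between the two partners to be lost at the transition state.

B: And the two forming bonds?

A: The forecaster reasoned that C8 was the more electrophilic end of the alkyne because it stood beta to the electron-poor ring. It judged C8 the more accessible end as well. So it expected the attack of N1 on C8 to be further advanced, with C8-N1 the shorter of the two and C5-N9 the longer.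

B: Now the calculation. What is its basis?

A: For the numbers, counting starts at the partners' complex, in gas-phase electronic energy. Both energies and geometries were taken from OrbMol v2 (a neural network potential). The potential imitates ωB97M-V with def2-TZVPD. Geometries and energies both include a correction from a small network taught on similar steps at the potential's target DFT level.

B: How high is the barrier?

A: The computation gives a 24.4 kcal/mol barrier. The blind guess of 21.0 kcal/mol for the barrier lies 3.4 kcal/mol under the calculated value. One conformer and arrangement of the partners was followed, and a lower one is not ruled out.

B: And the balance of the whole step?

A: The step has a reaction energy of -63.0 kcal/mol between the two end minima.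

B: How far have the bonds changed at the saddle point?

A: Here the charges and the Wiberg bond orders stem from GFN2-xTB. The two forming bonds appear as C8-N1 with a bond order of 0.29 at the saddle point and C5-N9 with a bond order of 0.23. Among the bonds present in the reactants, the same structure has C8-C5 with a bond order of 2.51, N1-N6 with a bond order of 1.42 and N6-N9 with a bond order of 2.13.

B: What are the distances in the product, for scale?

A: The optimised structures give C8-N1 at 1.35 Å in the path's last minimum and C5-N9 at 1.36 Å at the path's end.

B: And at the terminal carbon of the transition state?

A: The computed geometry has C8-N1 of length 2.05 Å in the transition state. The guess of 2.08 Å for C8-N1 is 0.03 Å longer than the calculated value.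

B: The other new bond?

A: Here we have C5-N9 of length 2.21 Å at the saddle. The guess of 2.23 Å for C5-N9 is 0.02 Å longer than the calculated value.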